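Exam question: how high is the barrier of the step below, and what does that number depend on? The step as drawn is `c1(cc(C)c(cc1)C)-c1cc2c(nc1)ccc[n:9]2.[CH3:7][Cl:4]>>c1cc(c(cc1-c1cc2c(nc1)ccc[n+:9]2[CH3:7])C)C.[Cl-:4]`. N9 is a ring nitrogen with two ring carbons as neighbours, one of them a ring-fusion carbon. C7 is a methyl carbon bonded to Cl4. The substrate is two fused six-membered rings, and the ring with the second nitrogen carries a dimethylphenyl group. Between the two sides, N9-C7 forms and C7-Cl4 breaks. In the product N9 carries a formal positive charge and Cl4 stands alone as a chloride ion. In kind, the step is an SN2 attack on an alkyl halide by the ring nitrogen of a pyridine-type ring.

How high is the saddle point of this step, in which kind of energy, and counted from which reference? As a convention, barriers start from the separated molecules, in gas-phase electronic energy, save where noted. OrbMol v2 (a neural network potential) provided both energies and geometries. The calculation gives this step a barrier of 31.6 kcal/mol, in electronic energy, above the separated molecules. The path began from one initial conformer.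

Next comes the kind of energy. The treatment of low modes after Grimme gives each vibration an entropy between that of a harmonic oscillator and that of a free rotor, the softer vibrations lying closer to the rotor, while zero-point energy and enthalpy stay harmonic. With that treatment, the barrier from the separated molecules rises by 12.4 kcal/mol when free energy (Grimme's treatment of low modes, 298 K, 1 atm) is used instead of electronic energy. The step then carries a barrier of 44.0 kcal/mol, in free energy, above the isolated molecules.

Which other reference does a step of two partners offer? Back in electronic energy, the same saddle point has a barrier of 34.1 kcal/mol, in electronic energy, above the complex of both partners. Set beside the first figure, from the complex of the two partners the electronic barrier is 2.5 kcal/mol higher than from the separate molecules. In free energy, the computed value for this reference is a barrier of 37.0 kcal/mol, in free energy, above the partners' complex. The potential aims to copy ωB97M-V in def2-TZVPD.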